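`[H]/N=[CH:7]/[O:6]/[C:9](O)=[CH:5]\C`

You want the bonds to be made and broken, C5-C7 and C7-O6, and you find them in this reaction: `[H]/N=[CH:7]/[O:6]/[C:9](O)=[CH:5]\C>>[H]/N=[CH:7]/[CH:5](C)[C:9](O)=[O:6]`. A class here gathers steps in which the same bonds change; in this step a carbon-carbon bond forms, a carbon-oxygen bond breaks, a carbon-oxygen single bond becomes a double bond and a carbon-carbon double bond becomes a single bond; its fellow members are steps that start from one molecule, from a public data set, recomputed here. The sorting looks at the changing bonds and at which of them share an atom, at nothing beyond in the molecule; the members hold up to 10 non-hydrogen atoms.

What do you have in the reactant? One open-chain molecule, with O6 as the link in its middle. On one side of O6 stands C7, which carries a hydrogen and a double bond to a nitrogen, and that nitrogen carries a hydrogen of its own. On the other side stands C9, which carries a hydroxyl group and a double bond to C5. And C5? It carries a hydrogen and a methyl group. Which changes lead from there to the product? C5-C7 forms and C7-O6 breaks, C5-C9 drops to a single bond and C9-O6 rises to a double bond. How many atoms take part? At the saddle point C5, C7, O6 and C9, the reacting atoms, form a ring of four atoms. The product is a carboxylic acid: C5 now bears C7, C9, the methyl group and a hydrogen, C7 bears C5, the nitrogen and a hydrogen, C9 bears C5, the hydroxyl group and O6, and O6 is bonded to C9 alone.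

Measured from the minimum at the reactant end of the path, the two barriers share one level, B3LYP-D3(BJ)/def2-SVP, which also gave geometries and harmonic frequencies; the gas counts as ideal, 1 atm, 298.15 K; in this class one molecule passes through the saddle point. The Gibbs free energy of activation is the electronic barrier plus the changes in zero-point energy and thermal enthalpy, plus the entropy term, which is minus the temperature times the change in entropy. In free energy the barrier of this step reads 57.1 kcal/mol, in electronic energy 59.7 kcal/mol: they differ by the correction, -2.6 kcal/mol. In the 79 steps counted for this class the median correction is -1.8 kcal/mol, four in five from -3.5 kcal/mol to -0.3 kcal/mol; this step's correction lies inside that range. With only the electronic barrier of a further step in hand: take off 1.8 kcal/mol, keep 1.7 kcal/mol as margin; at least four of five counted steps lay inside. Tried on this step: 59.7 kcal/mol with 1.8 kcal/mol taken off comes to 57.9 kcal/mol; the calculation gives 57.1 kcal/mol: 0.8 kcal/mol off, inside the margin.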